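The bonds to be made and broken can be read off the step as drawn: `CC[C@H:4](COC)[C:1](=O)[N:6]=[N+:3]=[N-:7]>>CC[C@H:4](COC)[N:6]=[C:1]=O.[N:3]#[N:7]`. C4-N6 forms. C4-C1 breaks and N6-N3 breaks. So one bond forms and two break. C1-N6 rises to a double bond, and N3-N7 rises to a triple bond.

Now the pieces of the molecule. On the left stands an acyl azide. C4 carries a hydrogen, an ethyl group and a methoxymethyl group, and its fourth bond goes to the carbonyl carbon C1. C1 also carries the azide chain, with N6 bonded to C1, N3 in the middle with a formal plus charge, and N7 at the end with a formal minus charge. On the right stand an isocyanate and dinitrogen. In the isocyanate, C4 is bonded to N6, and N6 is double-bonded to C1. N3 and N7 leave as a neutral molecule, and the formal charges are gone.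

This is the Curtius rearrangement, and a synthetic chemist looks straight at C4, a stereocentre that swaps a carbon neighbour for a nitrogen neighbour. C4 is drawn with the same handedness on both sides, with N6 standing in the place of C1. The ethyl group, the methoxymethyl group and the hydrogen on C4 are drawn the same on both sides. All five bond changes belong to the same step. What is left to ask is how high the climb for this step is.

Each number in a solvent rests on single points at the gas-phase geometries, in electronic energy at B3LYP-D3(BJ)/def2-SVP, and is set against the gas phase; the barrier is counted from the minimum at the reactant end of the path; up to 0.5 kcal/mol counts as about the same. The calculation gives the step a barrier of 34.0 kcal/mol in the gas phase. In acetonitrile the conductor-like model lowers the barrier by 1.2 kcal/mol and SMD lowers it by 0.6 kcal/mol. C1 stays bonded to the carbonyl oxygen on both sides of the arrow. In toluene the conductor-like model lowers the barrier by 0.6 kcal/mol and SMD lowers it by 0.2 kcal/mol: the second counts as about the same as in the gas phase. In the conductor-like model the barrier comes out 0.6 kcal/mol lower in acetonitrile than in toluene. By charge is meant the IAO charge. The labelled atoms as drawn are the carbonyl carbon C1, the stereocentre C4 and the three azide nitrogens N6, N3 and N7; at them C4-N6 forms, C4-C1 breaks, N6-N3 breaks, C1-N6 rises to a double bond and N3-N7 rises to a triple bond. The labelled atoms bear 0.41 e less charge, whatever its sign, at the transition state than at the reactant end of the path. In every 100 steps computed alike whose labelled atoms bear over 0.10 e less charge, signs aside, at the transition state, acetonitrile in the conductor-like model lowers the barrier in 31, raises it in 33 and leaves it about the same in 36: this step belongs to the 31 with the lower barrier; in SMD acetonitrile lowers this step's barrier. On the same geometries the more reliable ωB97M-V/def2-TZVP gives this step a gas-phase barrier of 26.1 kcal/mol.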